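Which bonds have to be made and broken in `C[c:3]1[n:2][n:4][n:6](-c2ccc(-c3ccc(F)cc3)cc2)[n:1]1>>C[C:3]#[N+:1][N-:6]c1ccc(-c2ccc(F)cc2)cc1.[N:2]#[N:4]`, and what margin belongs on the barrier of a further step of this class? C3-N2 and N6-N4 have to be broken, and every bond in the products joins atoms that are already neighbours in the reactant. As drawn, from left to right, this step is a loss of dinitrogen from a 2-substituted tetrazole to a nitrile imine. The reactant `C[c:3]1[n:2][n:4][n:6](-c2ccc(-c3ccc(F)cc3)cc2)[n:1]1` is built on a five-membered ring of one carbon and four nitrogens, in the sequence C3, N2, N4, N6, N1, with N1 closing back onto C3. C3 and N6 are the two ring atoms that bear substituents; N2 and N4 lie between them on one side, N1 alone on the other. C3 carries a methyl group. N6 carries a benzene ring, and the para position of that ring bears a second benzene ring with a fluorine para to the link between the two. The reactant is drawn without formal charges. The pair N2 and N4 leaves the ring as dinitrogen `[N:2]#[N:4]`, in which N4-N2 is drawn as a triple bond. The other product, `C[C:3]#[N+:1][N-:6]c1ccc(-c2ccc(F)cc2)cc1`, is an open chain of C3, N1 and N6 in a row. C3-N1 is drawn there as a triple bond, N1 bears a formal positive charge, and N6 bears a formal negative charge. A barrier is counted from the reactant at its lowest located minimum; the barriers told here are electronic energies, all at B3LYP-D3(BJ)/def2-SVP; no structure was relaxed in a solvent model: each such model acts on the gas-phase geometries as they are. For this step a barrier of 39.0 kcal/mol in the gas phase stands beside one of 39.9 kcal/mol in a conductor-like polarizable continuum model of acetonitrile, a shift of +0.9 kcal/mol with the change of medium. Among the steps counted for the class, 274 in all, the median of the shifts is +3.0 kcal/mol, and +1.0 kcal/mol to +3.6 kcal/mol is the span of eight in ten; this step is one of the counted; it lies below that span. Should a further step of the class come up, its barrier in the gas phase plus 3.0 kcal/mol stands for the one in the conductor-like model of acetonitrile, plus or minus 2.0 kcal/mol, the farthest that the span runs from its median; such a margin leaves the continuum model's own error aside; with 2.0 kcal/mol of margin on 3.0 kcal/mol, eight cases of ten share the sign of the shift, while its size runs from +1.0 kcal/mol to +3.6 kcal/mol. Taking this step as the case, 39.0 kcal/mol plus 3.0 kcal/mol is 42.0 kcal/mol, beside 39.9 kcal/mol computed in the conductor-like model of acetonitrile; the two lie 2.1 kcal/mol apart, outside the margin; without the 3.0 kcal/mol of the rule the gap is 0.9 kcal/mol, the smaller of the two: here the 3.0 kcal/mol takes the estimate further off.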